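`C[C:4]1=[C:6](c2ccccc2Cl)[CH2:2][S:7](=O)(=O)[CH2:8]1`

Two bonds have to break in this step, C2-S7 and C8-S7, and both of them belong to the sulfur atom S7. Three carbon-carbon bonds have to change their character as well: C2-C6 rises to a double bond, C4-C8 rises to a double bond, and C6-C4 drops to a single bond. Now take the reactant, `C[C:4]1=[C:6](c2ccccc2Cl)[CH2:2][S:7](=O)(=O)[CH2:8]1`. What do you see? It is a five-membered ring. Go round it with the labels: S7 with its two oxygens, then C2, C6, C4 and C8, and back to S7. C4 and C6 are joined by the double bond of the ring. C4 bears a methyl group, C6 a chlorophenyl group, and both groups stay on their carbons through the step.

What stands at the product end? The ring is open. S7 leaves with its two oxygens as sulfur dioxide, `O=S=O`, and the diene `[CH2:8]=[C:4](C)[C:6](=[CH2:2])c1ccccc1Cl` remains. Read that diene along its chain: C2, C6, C4, C8.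

You should have three questions in mind now. Where on the path does the transition state lie? How high is the barrier? And do the two carbon-sulfur bonds change together or one after the other?

Two conventions are needed for what comes next. Unless something else is named, an energy here is an electronic energy at B3LYP-D3(BJ)/def2-SVP in the gas phase, and a barrier is counted from the minimum at the reactant end of the path. The bond orders are of Wiberg's kind, in the IAO basis and the charges are IAO charges.

Now walk along the path, and keep your eye on S7 and its two carbon neighbours. In the calculation, 1% into the stretch of the path in which the bonds change, the electronic energy at B3LYP-D3(BJ)/def2-SVP in the gas phase stands at 6.4 kcal/mol above the minimum at the reactant end of the path; C2-S7 is 1.85 Å long (bond order 0.72), C8-S7 is 1.88 Å long (0.70).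

Where is the top of the path? The transition state lies at 48% of the stretch of the path in which the bonds change. What do the same two bonds look like up there? At that point, 48% into the stretch of the path in which the bonds change, the electronic energy at B3LYP-D3(BJ)/def2-SVP in the gas phase stands at 19.9 kcal/mol above the minimum at the reactant end of the path; C2-S7 is 2.18 Å long (bond order 0.42), C8-S7 is 2.41 Å long (0.30).

How high is this top? For this step the calculation finds a barrier in electronic energy above the minimum at the reactant end of the path at B3LYP-D3(BJ)/def2-SVP in the gas phase that comes to 19.9 kcal/mol. Beside it stands a barrier in electronic energy above the minimum at the reactant end of the path at ωB97M-V/def2-TZVP//B3LYP-D3(BJ)/def2-SVP in the gas phase that comes to 34.9 kcal/mol.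

Back to the two carbon-sulfur bonds, then. Do they go together, or does one wait for the other? C2-S7 is half changed at 50% of the stretch of the path in which the bonds change, and C8-S7 is half changed at 41% of that stretch.

And how does the transition state sit with respect to the bond changes? Judged by how far the bond changes have come, the transition state is central. Is there a resting place anywhere between the two ends? The path has a single stage.

Stay with S7 and follow its two bonds down the other side of the path, toward the diene and sulfur dioxide. There, 97% into the stretch of the path in which the bonds change, the electronic energy at B3LYP-D3(BJ)/def2-SVP in the gas phase stands at 8.4 kcal/mol above the minimum at the reactant end of the path; C2-S7 is 2.76 Å long (bond order 0.08), C8-S7 is 2.93 Å long (0.05).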